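`FC(F)(F)[C:8]#[N+:7][O-:9].COC(=O)[C:3](Br)=[CH2:1]`

Start with the ring of five atoms in which everything happens here: C8, N7 and O9 from one molecule, C1 and C3 from the other. Let me show you where these atoms come from. The three-atom partner is `FC(F)(F)[C:8]#[N+:7][O-:9]`, where C8 carries the trifluoromethyl group, N7 bears a formal positive charge and O9 a formal negative one. The two-atom partner is `COC(=O)[C:3](Br)=[CH2:1]`, where C1 is a plain methylene end and C3 holds both the bromine and the methyl ester group. The product is `COC(=O)[C@:3]1(Br)[C:8](C(F)(F)F)=[N:7][O:9][CH2:1]1`, a ring of five atoms as drawn, with three ring carbons, one nitrogen and one oxygen.

What has to happen to the bonds? You can read it off the drawings. C8-C3 forms, and O9-C1 forms. C8-N7 drops to a double bond, and C3-C1 drops to a single bond. Note which end meets which: the carbon with the trifluoromethyl group joins the carbon with the bromine and the ester, and the oxygen takes the methylene end.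

That leaves you with three things the drawings do not tell you. Where on the path does the transition state lie? How far has each of the two new bonds come there? And how high is the climb?

Two conventions, then we walk. For energies, barriers are counted from the complex of the two partners; unless something else is named they are given in electronic energy, in the gas phase, at B3LYP-D3(BJ)/def2-SVP. For the bonds, the bond orders are of Wiberg's kind, in the IAO basis.

Begin at the reactant end and look at the two gaps that have to close, carbon to carbon and oxygen to carbon: 3% into the stretch of the path in which the bonds change, the electronic energy at B3LYP-D3(BJ)/def2-SVP in the gas phase stands at 7.6 kcal/mol above the complex of the two partners; C8-C3 is 2.60 Å long (bond order 0.05), O9-C1 is 2.51 Å long (0.06).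

Where is the top? According to the calculation, the transition state comes at 36% of the stretch of the path in which the bonds change. Is that a position you can put a word to? Yes: judged by how far the bond changes have come, the transition state is early. Now ask about the two new bonds at that place, one against the other: at the transition state, O9-C1 and C8-C3 are about equally far along.

Keep your eye on the same two gaps and move on toward the product side of the top. In the computed path, 51% into the stretch of the path in which the bonds change, the electronic energy at B3LYP-D3(BJ)/def2-SVP in the gas phase stands at 12.0 kcal/mol above the complex of the two partners; C8-C3 is 2.08 Å long (bond order 0.49), O9-C1 is 2.06 Å long (0.45). You can also ask each new bond for its own midpoint. For the carbon-carbon bond, C8-C3 is half changed at 51% of the stretch of the path in which the bonds change; for the oxygen-carbon bond, O9-C1 is half changed at 52% of that stretch.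

Does the walk hold any stop along the way? On the form of the profile, the path has a single stage.

What remains is the height of the climb. The path you have just walked has a barrier in electronic energy above the complex of the two partners at B3LYP-D3(BJ)/def2-SVP in the gas phase that comes to 15.1 kcal/mol. Taking the same geometries to the second method, you find a barrier in electronic energy above the complex of the two partners at ωB97M-V/def2-TZVP//B3LYP-D3(BJ)/def2-SVP in the gas phase that comes to 17.4 kcal/mol.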